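`C[C:5]#[N+:7][CH2-:9].CN(C)[CH:4]=[CH2:6]`

Two bonds have to be made: C5-C4 forms and C9-C6 forms. No bond of either molecule is broken outright. The partners are `C[C:5]#[N+:7][CH2-:9]` and `CN(C)[CH:4]=[CH2:6]`, and the whole change reads `C[C:5]#[N+:7][CH2-:9].CN(C)[CH:4]=[CH2:6]>>CN(C)[C@@H:4]1[C:5](C)=[N:7][CH2:9][CH2:6]1`.

What do the drawn structures say about the atoms involved? C5 carries a methyl group and is triply bonded to N7, which bears the formal positive charge. C9 is the methylene end with the formal negative charge. In the other molecule C4 carries the dimethylamino group and C6 is the unsubstituted methylene end of the alkene. C4-C6 drops to a single bond in the product, and C5-N7 drops to a double bond.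

What comes out? The product `C[C:5]1=[N:7][CH2:9][CH2:6][C@@H:4]1N(C)C` is a five-membered ring made of four carbons and one nitrogen. The amino-bearing C4 stands next to the methyl-bearing C5, and C6 stands next to C9.

How high is the saddle point that joins the two sides, and by which convention is it counted? For everything below, the level is B3LYP-D3(BJ)/def2-SVP in the gas phase and the energies are given in electronic energy, unless something else is named; a barrier is counted from the separated molecules. The geometry's own level yields a barrier of 9.0 kcal/mol in electronic energy above the separated molecules at B3LYP-D3(BJ)/def2-SVP in the gas phase. For the change from reactants to ring the same level has a reaction energy of -65.1 kcal/mol in electronic energy between the separate, relaxed molecules of the two sides at B3LYP-D3(BJ)/def2-SVP in the gas phase.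

What is left when the dispersion term is taken out of this level? On the same geometries the result is a barrier of 16.2 kcal/mol in electronic energy above the separated molecules at B3LYP/def2-SVP//B3LYP-D3(BJ)/def2-SVP in the gas phase. Stated as a shift, at B3LYP-D3(BJ)/def2-SVP, in electronic energy, the D3(BJ) dispersion term lowers the barrier, counted from the separated molecules, by 7.2 kcal/mol.

What does the other basis set do with the dispersion term kept in place? Single points on those geometries yield a barrier of 7.3 kcal/mol in electronic energy above the separated molecules at B3LYP-D3(BJ)/6-31G(d)//B3LYP-D3(BJ)/def2-SVP in the gas phase. Against the geometry's own level, in electronic energy in the gas phase, the change from B3LYP-D3(BJ)/def2-SVP to B3LYP-D3(BJ)/6-31G(d)//B3LYP-D3(BJ)/def2-SVP lowers the barrier, counted from the separated molecules, by 1.7 kcal/mol.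

Which barrier belongs to the next name on the list, with the basis set of the geometry retained? The calculation finds a barrier of 7.9 kcal/mol in electronic energy above the separated molecules at PBE0-D3(BJ)/def2-SVP//B3LYP-D3(BJ)/def2-SVP in the gas phase.

Two levels remain, and they share a functional name. What does the first of them return? On those geometries it has a barrier of 8.9 kcal/mol in electronic energy above the separated molecules at M06-2X/6-31G(d)//B3LYP-D3(BJ)/def2-SVP in the gas phase. Set beside the starting level, in electronic energy in the gas phase, the change from B3LYP-D3(BJ)/def2-SVP to M06-2X/6-31G(d)//B3LYP-D3(BJ)/def2-SVP moves the barrier, counted from the separated molecules, by 0.1 kcal/mol, which counts as about the same.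

And the second of the pair? Here the computed value is a barrier of 10.5 kcal/mol in electronic energy above the separated molecules at M06-2X/6-311+G(d,p)//B3LYP-D3(BJ)/def2-SVP in the gas phase. As for its shift, in electronic energy in the gas phase, the change from B3LYP-D3(BJ)/def2-SVP to M06-2X/6-311+G(d,p)//B3LYP-D3(BJ)/def2-SVP raises the barrier, counted from the separated molecules, by 1.5 kcal/mol. Outside that comparison, ωB97M-V/def2-TZVP, which benchmarks usually find more accurate, gives this step a reaction energy of -72.7 kcal/mol on the same geometries. ωB97M-V/def2-TZVP also gives this step a barrier of 11.3 kcal/mol, though there it is not clearly the better level.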